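On seeing the structures, the forecaster pictured a cyclic group transfer over six atoms, in which the migrating piece would be an alkyl carbon and not only a hydrogen. The reactant is `C=CNCC(C)(C)N`, with labels `C[C:3](N)([CH3:9])[CH2:8]N[CH:1]=[CH2:7]`; the products are `[CH2:9]=[C:3](C)N` and `[CH3:7][CH:1]1[CH2:8]N1`. Read off the drawn structures, four bonds change hands. C3-C8 breaks and C9-H9 breaks, while C8-C1 forms and C7-H9 forms. C3-C9 rises to a double bond, and C1-C7 drops to a single bond. The nitrogen between C8 and C1 is bonded to both in the reactant, so the new carbon-carbon bond closes a ring of three atoms. The six reacting atoms H9, C9, C3, C8, C1 and C7 form the ring of the transition state.

The forecaster reasoned that an alkyl carbon migrates poorly compared with hydrogen, and it reasoned that the partial bonds to C8 would therefore be long and weak. The forecaster thought that the cost of the small ring would be largely present at the transition state. The hydrogen transfer from an unactivated methyl group was expected to add to the cost. As helps the forecaster judged only the vinyl terminus C7 as an acceptor of hydrogen and the amino group on C3 beside the emerging double bond. The forecaster concluded that the barrier should lie well above typical pericyclic values. The forecaster assumed that the products would lie above the reactant, so the transition state was expected to be late. In such a late picture C7-H9 should be nearly made, and C8-C1 should be advanced but stretched.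

The geometry comes next. The calculation places the saddle point at 1.78 Å for C7-H9 and 1.77 Å for C8-C1 and 1.17 Å for C9-H9 and 2.51 Å for C3-C8 at the transition state. For what follows on the bonds, charges are IAO charges and bond orders are Wiberg bond orders in the IAO basis, at B3LYP-D3(BJ)/def2-SVP on the data set's geometries. On the two hydrogen contacts: C7-H9 stands at 20% of its change in bond order at the transition state, and C9-H9 stands at 23% of its change in bond order. On the two bonds to C8: C8-C1 stands at 61% of its change in bond order, and C3-C8 stands at 73% of its change in bond order. Over all four, the four forming and breaking bonds have made 44% of their change in bond order on average. The calculation also gives a synchronicity of 0.66 at the transition state.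

The question of height remains. For the energies, barriers are counted from the reactant as the data set optimised it on its own; unless something else is named they are given in electronic energy, in the gas phase, at B3LYP-D3/TZVP. The energies are the RGD1 data set's own, at B3LYP-D3/TZVP; the set assigned the saddle point to this reaction with a trained classifier and reports no path followed from it at a DFT level; bond orders and charges are ours, at B3LYP-D3(BJ)/def2-SVP on the data set's geometries. The calculation gives a 92.0 kcal/mol barrier in electronic energy at B3LYP-D3/TZVP in the gas phase (above the reactant as the data set optimised it on its own). For the two sides it gives a reaction energy in electronic energy at B3LYP-D3/TZVP in the gas phase (between the molecules of the two sides, each as the data set optimised it on its own) that comes to 31.3 kcal/mol. For the back reaction it gives a reverse barrier in electronic energy at B3LYP-D3/TZVP in the gas phase (above the separate products, each as the data set optimised it on its own) that comes to 60.7 kcal/mol.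

The verdicts can now be taken item by item. On the barrier: the blind forecast of 66.0 kcal/mol for the barrier in electronic energy at B3LYP-D3/TZVP in the gas phase (above the reactant as the data set optimised it on its own) lies 26.0 kcal/mol under the calculated value. On the position of the saddle point: the blind forecast that the transition state would be late does not hold: this is a central transition state. On the bond to hydrogen at C7: the blind forecast of 1.38 Å for C7-H9 at the transition state is 0.40 Å shorter than the calculated value. On the ring-closing bond: the forecast of 2.05 Å for C8-C1 is 0.28 Å longer than the calculated value.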